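A: The forecaster saw the drawn structures, the list of bonds that change, the level and the medium. It saw no number from the calculation. The reactant is `C=[C:2]([O:1]N)[NH:4][CH2:7]C`, and it gives `C[CH2:7][O:1]N` and `C=[C:2]=[NH:4]`.

B: Read me the bonds off the drawing.

A: The ethyl group hangs on N4 through C7. N4 is joined to C2, and C2 carries O1, which bears the amino group. C7-N4 breaks. C7-O1 forms. C2-O1 breaks. The reacting atoms C7, N4, C2 and O1 close a ring of four atoms at the transition state.

B: What did the forecaster do with that?

A: The forecaster pictured an alkyl shift across the nitrogen-carbon-oxygen unit, with C7 partly bonded to both heteroatoms at once. It reasoned that a saturated carbon would bridge two atoms poorly in a four-centre arrangement. The forecaster judged the help from the substituents to be limited. The forecaster concluded that the barrier should be that of a thermal alkyl shift lacking special stabilisation.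

B: And the geometry?

A: The forecaster expected C7 to sit roughly midway between N4 and O1, with both partial bonds stretched beyond single-bond lengths. It reasoned that the breaking bond to nitrogen should be the longer of the two, since oxygen was thought to be the smaller atom and bonding to it should be further on.

B: Where on the path did it put the saddle point?

A: The forecaster argued that the tight four-centre geometry would keep the transition state from leaning toward either end.

B: Then the optimised structures. Where does the bond to nitrogen start?

A: The reactant minimum has a C7-N4 distance of 1.46 Å at the reactant end of the path. At the saddle point the same pair of atoms shows a C7-N4 distance of 2.30 Å at the transition state. On this separation, the forecast of 2.10 Å for C7-N4 was 0.20 Å too short.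

B: The new bond to oxygen?

A: The saddle point shows a C7-O1 distance of 2.03 Å. The forecast of 2.00 Å for C7-O1 was 0.03 Å too short, which counts as a hit. In the product this contact ends as a C7-O1 distance of 1.42 Å at the product end of the path.

B: Which atoms move in the imaginary mode?

A: The structure has a single imaginary frequency of 538i cm-1. Within that mode, of the stretching of the three forming and breaking bonds in the imaginary mode, C7-N4 makes up 49%, and of the stretching of the three forming and breaking bonds in the imaginary mode, C7-O1 makes up 44%. For the third bond, of the stretching of the three forming and breaking bonds in the imaginary mode, C2-O1 makes up 7%.

B: How far have the bonds come? Say what you count in.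

A: A word on definitions: by bond order is meant the Wiberg bond order in the IAO basis, by charge the IAO charge, at B3LYP-D3(BJ)/def2-SVP. Counted that way, C7-N4 has made 65% of its change in bond order at the transition state, and C7-O1 has made 37% of its change in bond order. For the bond from C2 to oxygen, C2-O1 has made 20% of its change in bond order. Also, C7-N4 is further along than C7-O1 at the transition state.

B: And over all three?

A: In the calculation, the three forming and breaking bonds have made 41% of their change in bond order on average at the transition state. As to the place of the saddle point, the blind forecast that the transition state would be central holds: the transition state is central.

B: What happens to the charges on the migrating carbon and on nitrogen?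

A: The carbon goes from C7 with a charge of -0.12 e at the reactant end of the path to C7 with a charge of -0.02 e at the transition state. The nitrogen goes from N4 with a charge of -0.34 e at the reactant end of the path to N4 with a charge of -0.57 e at the transition state.

B: Now the energies. Under which convention?

A: For the energies, what follows is electronic energy at M06-2X/def2-TZVP on geometries from B3LYP-D3(BJ)/def2-SVP in the gas phase wherever nothing else is named, with each barrier counted from the minimum at the reactant end of the path. The two ends of the path are separated by a reaction energy of 22.3 kcal/mol in electronic energy between the minima at the two ends of the path at M06-2X/def2-TZVP//B3LYP-D3(BJ)/def2-SVP in the gas phase.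

B: How high is the climb?

A: The four-atom ring costs an 88.7 kcal/mol barrier in electronic energy above the minimum at the reactant end of the path at M06-2X/def2-TZVP//B3LYP-D3(BJ)/def2-SVP in the gas phase. The blind forecast of 45.0 kcal/mol for the barrier in electronic energy above the minimum at the reactant end of the path at M06-2X/def2-TZVP//B3LYP-D3(BJ)/def2-SVP in the gas phase was 43.7 kcal/mol too low.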